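Start with what the drawing shows. The reactant `[CH:2]1=[CH:5]C[CH2:7][C:8](c2ccccn2)=[CH:6]1` is a six-membered carbon ring that carries a pyridyl group on C8. C8 is doubly bonded to C6, C6 is singly bonded to C2, and C2 is doubly bonded to C5. On the other side of C8 sits C7, a saturated carbon that bears H7. One further methylene carbon links C7 and C5 and closes the ring. In the product `[CH:2]1=[CH:6][C:8](c2ccccn2)=[CH:7]C[CH2:5]1` the pyridyl group is still on C8, and the former H7 now sits on C5.

Written with labels, the step is `c1ccc([C:8]2=[CH:6][CH:2]=[CH:5]C[CH2:7]2)nc1>>c1ccc([C:8]2=[CH:7]C[CH2:5][CH:2]=[CH:6]2)nc1`. H7-C7 breaks and H7-C5 forms. C7-C8 rises to a double bond and C6-C2 rises to a double bond. C8-C6 drops to a single bond and C2-C5 drops to a single bond. The hydrogen goes from one end of the five-carbon chain to the other, and the diene moves along by one position.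

What would one expect from these structures alone? The forecaster reasoned that both ends of the migration belong to the same carbon framework, so the hydrogen should cross in a single motion with nothing ionic and no intermediate. It reasoned that the product should keep the conjugation between the pyridyl group and the diene, so that the step should be close to thermoneutral. By the symmetry of the bond changes, the hydrogen was expected to stand about midway between C7 and C5 at the top. For the height, the forecaster argued that the ring would have to flex and that the hydrogen would have to pass over the saturated methylene. It mistakenly thought that the pyridyl group on C8 could spread partially unpaired character, which in this chain would lie on C7, C6 and C5 rather than on C8, and so it guessed that the group should take something off the cost.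

Now to the path itself, and two conventions come with it. On energies, barriers are counted from the minimum at the reactant end of the path; unless something else is named they are given in electronic energy, in the gas phase, at B3LYP-D3(BJ)/def2-SVP. On bonding, bond orders are Wiberg bond orders in the IAO basis.

Look at the two bonds to H7 near the reactant end of the stretch: at 8% of the stretch of the path in which the bonds change the electronic energy at B3LYP-D3(BJ)/def2-SVP in the gas phase is 21.6 kcal/mol above the minimum at the reactant end of the path, with H7-C5 at 1.99 Å (bond order 0.05), H7-C7 at 1.13 Å (0.86).

Where is the top of the path? As computed, the transition state lies at 51% of the stretch of the path in which the bonds change. The blind forecast that the transition state would be central holds: judged by how far the bond changes have come, the transition state is central.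

The place to look next is beyond the top, again at the two contacts of H7: at 71% of the stretch of the path in which the bonds change the electronic energy at B3LYP-D3(BJ)/def2-SVP in the gas phase is 36.1 kcal/mol above the minimum at the reactant end of the path, with H7-C5 at 1.28 Å (bond order 0.72), H7-C7 at 1.73 Å (0.17).

Do the two bonds to hydrogen trade places in turn or as a pair? Turning to the sequence: the blind forecast that the two bonds would change together along the path holds: along the path H7-C7 and H7-C5 change together. The forecast that the path would run in one stage holds: along the path the bonds change in one stage.

How high is the climb? The path's own top corresponds to a barrier of 44.4 kcal/mol in electronic energy above the minimum at the reactant end of the path at B3LYP-D3(BJ)/def2-SVP in the gas phase. A single-point energy on the same geometries yields a barrier of 45.3 kcal/mol in electronic energy above the minimum at the reactant end of the path at ωB97M-V/def2-TZVP//B3LYP-D3(BJ)/def2-SVP in the gas phase. As for the height, the blind forecast of 37.0 kcal/mol for the barrier in electronic energy above the minimum at the reactant end of the path at B3LYP-D3(BJ)/def2-SVP in the gas phase was 7.4 kcal/mol too low.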